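Let us begin with what the forecaster has in front of it: the two structures, the bonds that change, the level, the medium and the question. It has no number of the calculation at all.

We write the step on the board: `CO[C:1]([O:8][CH2:5][C:7](Oc1ccccc1)=[CH2:9])=[CH2:2]>>CO[C:1](=[O:8])[CH2:2][CH2:9][C:7](Oc1ccccc1)=[CH2:5]`.

The step drawn here, read from left to right, is a Claisen-type [3,3]-sigmatropic rearrangement of an allyl vinyl or allyl aryl ether, sulfide or amine.

Let us read the left-hand side slowly. C1 carries the methoxy group, is doubly bonded to C2 and singly bonded to O8. O8 is joined to the methylene carbon C5, and C5 to C7. C7 carries the phenoxy group and is doubly bonded to C9. Walk along that chain from C2 to C9 and we pass six atoms. C2-C9 forms and O8-C5 breaks. C1-O8 rises to a double bond and C5-C7 rises to a double bond, while C2-C1 and C7-C9 each drop to a single bond. The right-hand side is an ester, with the phenoxy group still on C7.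

What does someone with only this on the board make of it? The forecaster reasoned that no charges would be created and that no intermediate would intervene. It reasoned that the loss of the two pi bonds would set the barrier, and that the new sigma bond would pay part of it back. The forecaster thought the methoxy group on C1 would stabilise positive character at that carbon as O8-C5 stretched, and that the barrier would drop relative to the plain parent system. The forecaster expected a boat arrangement to raise the barrier relative to a chair and to leave the ring a little looser. It judged the two bond changes to be roughly balanced, and it pictured a central transition state. It guessed one value for the barrier and one length each for C2-C9 and O8-C5.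

Now we put the calculation on the board. The saddle point is a boat, a ring of six atoms with a single imaginary frequency of 427i cm-1, and the path has a single stage.

Take the bond that breaks. The optimised structures take us from O8-C5 at 1.42 Å at the reactant end of the path to O8-C5 at 1.91 Å at the transition state. The forecast of 1.95 Å for O8-C5 proved 0.04 Å too long, which counts as a hit.

Now the bond that forms. On the right-hand side of the board we have C2-C9 at 1.53 Å at the product end of the path, and the saddle point has C2-C9 at 2.54 Å at the transition state. The forecast of 2.25 Å for C2-C9 proved 0.29 Å too short.

Bond orders are Wiberg bond orders in the IAO basis and charges are IAO charges, at B3LYP-D3(BJ)/def2-SVP. How far has each bond travelled at the saddle point? O8-C5 stands at 52% of its change in bond order at the transition state, and C2-C9 stands at 24% of its change in bond order. The two bond changes are thus less balanced than the forecaster judged. On average the two forming and breaking bonds stand at 38% of their change in bond order. The blind forecast that the transition state would be central does not hold: the transition state is early.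

At the transition state, C2-C9 is less advanced than O8-C5. We look at the imaginary mode as well: of the stretching of the two forming and breaking bonds in the imaginary mode, O8-C5 makes up 60%. The two bonds bound for double-bond character have C1-O8 with a bond order of 1.34 at the transition state and C5-C7 with a bond order of 1.29. The two drawn double bonds of the left-hand side have C2-C1 with a bond order of 1.48 and C7-C9 with a bond order of 1.54.

That leaves the height of the climb, and we need the ground rules for it. What follows is free energy (harmonic, 1 M) at ωB97X-D/def2-SVP on geometries from B3LYP-D3(BJ)/def2-SVP in the gas phase, with each barrier counted from the minimum at the reactant end of the path, wherever nothing else is named. For the step as a whole the calculation has a reaction energy of -38.7 kcal/mol between the minima at the two ends of the path, in free energy (harmonic, 1 M) at ωB97X-D/def2-SVP//B3LYP-D3(BJ)/def2-SVP in the gas phase. We swap the medium next. At B3LYP-D3(BJ)/def2-SVP, in electronic energy, the SMD (solvation model based on density) continuum model of acetonitrile in place of the gas phase moves the barrier, counted from the reactant at its lowest located minimum, by 0.1 kcal/mol: the two values count as about the same. One more swap: at B3LYP-D3(BJ)/def2-SVP, in electronic energy, the SMD (solvation model based on density) continuum model of toluene in place of the gas phase moves the barrier, counted from the reactant at its lowest located minimum, by 0.0 kcal/mol: the two values count as about the same.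

Last comes the height itself, level by level. With the saddle point and the minima on both sides kept as optimised at B3LYP-D3(BJ)/def2-SVP, the barrier in free energy (harmonic, 1 M) above the minimum at the reactant end of the path in the gas phase comes to 21.8 kcal/mol at B3LYP-D3(BJ)/def2-SVP, 29.7 kcal/mol at M06-2X/6-31G(d), 30.5 kcal/mol at M06-2X/def2-TZVP, 27.4 kcal/mol at ωB97X-D/6-311+G(d,p) and 29.1 kcal/mol at ωB97X-D/def2-SVP. The blind forecast of 29.0 kcal/mol for the barrier in free energy (harmonic, 1 M) above the minimum at the reactant end of the path at ωB97X-D/def2-SVP//B3LYP-D3(BJ)/def2-SVP in the gas phase proved 0.1 kcal/mol too low, which counts as a hit.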